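Labelled as in `O=[c:8]1[o:2][n:5][c:1](-[c:6]2ccc(C3CC3)nc2)[o:9]1>>O=[C:8]=[O:2].c1c[c:6]([N:5]=[C:1]=[O:9])cnc1C1CC1`, the bond to be made is C6-N5 and the bonds to be broken are C6-C1, N5-O2 and C8-O9. The reactant is one neutral molecule with three rings: a five-membered ring of two carbons, two oxygens and one nitrogen, a six-membered pyridine ring, and a three-membered cyclopropyl ring. In the five-membered ring, C8 carries an exocyclic carbonyl oxygen and is bonded to O2 and O9; O2 is bonded to N5, N5 is doubly bonded to C1, and C1 is bonded back to O9. C1 bears the pyridine ring, attached through its ring carbon C6. One ring carbon separates C6 from the pyridine nitrogen, and the cyclopropyl group stands on the other carbon next to that nitrogen. Two molecules come out of the step. In one, O2-C8 rises to a double bond, and C8 leaves as the carbon of carbon dioxide. The other is an isocyanate: C1-O9 rises to a double bond, N5 now bears the pyridine ring at C6, and C1 bears only N5 and O9.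

The numbers of 50 reactions of our own computing, each, as drawn, a loss of carbon dioxide from a dioxazolone to an isocyanate (the Lossen type), stand together on a card (a summary in numbers, counted over reactions of one class) of this reaction's class; without exception they start from a 1,4,2-dioxazol-5-one whose position 3 bears a pyridin-3-yl ring with a group at its own position 6. Electronic energies throughout, at ωB97M-V/def2-TZVP//B3LYP-D3(BJ)/def2-SVP in the gas phase; barriers are measured from the minimum at the reactant end of the path. The card's barriers have a median of 44.5 kcal/mol; eight of ten lie between 44.1 kcal/mol and 45.0 kcal/mol. On its own members, one left out at a time, the card's estimate errs by 0.3 kcal/mol on the mean and stays within two kcal/mol for 100% of them. The card's estimate for this reaction, made without it, comes to 44.5 kcal/mol. For this reaction the calculation gives a barrier of 44.4 kcal/mol. This reaction's barrier falls inside the span of eight of ten of the card's barriers. The estimate missed by 0.1 kcal/mol, too high; that is smaller than the card's mean error of 0.3 kcal/mol. At the saddle point, in eight of ten of the card's reactions C6-N5 measures between 2.13 Å and 2.16 Å; the card's estimate is 2.15 Å, the calculated length 2.14 Å; in eight of ten of the card's reactions C6-C1 measures between 1.52 Å and 1.53 Å; the card's estimate is 1.52 Å, the calculated length 1.52 Å; in eight of ten of the card's reactions N5-O2 measures between 1.91 Å and 1.95 Å; the card's estimate is 1.93 Å, the calculated length 1.94 Å; in eight of ten of the card's reactions C8-O9 measures between 2.06 Å and 2.20 Å; the card's estimate is 2.14 Å, the calculated length 2.09 Å.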